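Frontier orbital energies need owners: partner A is `FC(F)(F)[C:5]#[N+:8][N-:4]c1ccccc1`, which bears N4, C5 and N8, and partner B is `CS(=O)(=O)[C:6]#[N:7]`, which bears C6 and N7. Partner A has the HOMO of partner A at -6.5 eV at B3LYP-D3(BJ)/def2-SVP and the LUMO of partner A at -2.1 eV at B3LYP-D3(BJ)/def2-SVP. Partner B has the HOMO of partner B at -9.2 eV at B3LYP-D3(BJ)/def2-SVP and the LUMO of partner B at -1.3 eV at B3LYP-D3(BJ)/def2-SVP. Which filled orbital stands closer to which empty one? The gap from the HOMO of partner B to the LUMO of partner A at B3LYP-D3(BJ)/def2-SVP, 7.1 eV, is larger than the gap from the HOMO of partner A to the LUMO of partner B at B3LYP-D3(BJ)/def2-SVP, 5.2 eV.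

Orbital energies name no atoms, and the structures have to be read next. The step as drawn is `FC(F)(F)[C:5]#[N+:8][N-:4]c1ccccc1.CS(=O)(=O)[C:6]#[N:7]>>CS(=O)(=O)[c:6]1[n:4](-c2ccccc2)[n:8][c:5](C(F)(F)F)[n:7]1`. As drawn, from left to right, this step is a 1,3-dipolar cycloaddition of a nitrile imine to a cyano group.

Two bonds have to form, C5-N7 and N4-C6, and the product is drawn as a five-membered ring. The trifluoromethyl group stands on C5, the phenyl ring on N4 and the methylsulfonyl group on C6. In the partners, C5-N8 and N7-C6 are drawn as triple bonds, and in the product both belong to the ring. That leaves several things to be known. Do the two new bonds grow at one pace? How much of each triple bond remains at the saddle point? Where between the two ends of the path does that point lie?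

The saddle point is a genuine one, with a single imaginary frequency of 236i cm-1, and its structure has 2.22 Å for C5-N7 and 2.26 Å for N4-C6 at the transition state. A distance needs its end point beside it. The optimised product has a C5-N7 distance of 1.36 Å at the product end of the path and an N4-C6 distance of 1.36 Å.

Distances are one measure of progress, and bond orders are another, provided their meaning is fixed: by bond order is meant the Wiberg bond order in the IAO basis, by charge the IAO charge, at B3LYP-D3(BJ)/def2-SVP. How far has each new bond come? C5-N7 stands at 16% of its change in bond order at the transition state, and N4-C6 stands at 15% of its change in bond order. Does either one stand out? At the transition state, C5-N7 and N4-C6 are about equally far along. And the triple bonds? The saddle point has C5-N8 with a bond order of 2.03 at the transition state and N7-C6 with a bond order of 2.65. Where does all this place the structure on the path? The transition state is early, and along the path the bonds change in one stage.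

Does the orbital gap leave a trace in the charges on the atoms of a new bond? The calculation has a charge of -0.10 e on C5 at the reactant end of the path and a charge of 0.00 e on C5 at the transition state. The other end of that bond shows a charge of -0.17 e on N7 at the reactant end of the path and a charge of -0.22 e on N7 at the transition state.

Only now can the energies be weighed, and their terms need stating: unless the sentence names something else, read every energy as electronic energy at ωB97X-D/def2-TZVP on geometries from B3LYP-D3(BJ)/def2-SVP in the gas phase and every barrier as measured from the complex of the two partners. How high is the climb to the saddle point? The calculation arrives at a barrier of 9.6 kcal/mol in electronic energy above the complex of the two partners at ωB97X-D/def2-TZVP//B3LYP-D3(BJ)/def2-SVP in the gas phase. And where does the step end? Its last number is a reaction energy that comes to -87.0 kcal/mol in electronic energy between the minima at the two ends of the path at ωB97X-D/def2-TZVP//B3LYP-D3(BJ)/def2-SVP in the gas phase.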